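Question: for the rearrangement `N#Cc1ccc(/[CH:9]=[CH:5]\[O:2][CH2:1][CH:8]=[CH2:6])cc1>>N#Cc1ccc([C@H:9]([CH2:6][CH:8]=[CH2:1])[CH:5]=[O:2])cc1`, how high is the barrier, how long are the two changing sigma bonds at the saddle point, and where on the path does that saddle point lie?

On seeing the structures, the forecaster thought of a sigmatropic shift running through a cyclic arrangement of the reacting atoms. The drawn structures show what has to happen. O2-C1 breaks and C9-C6 forms. C5-O2 rises to a double bond and C1-C8 rises to a double bond. C9-C5 drops to a single bond and C8-C6 drops to a single bond. C9 carries the ring with the cyano group.

The forecaster reasoned that this aryl group would stabilise whatever character develops at C9 during the reorganisation. It reasoned that the barrier should therefore come out somewhat under that of an unsubstituted parent ether, and it expected the loss of conjugation at C9 to offset part of that help. For the geometry, the forecaster assumed that the carbon-oxygen bond would be stretched clearly beyond its resting length. The forecaster argued that the aryl group on C9 should delay the new carbon-carbon bond, so that this contact would still be long. The forecaster judged that the step should release enthalpy, since a carbonyl group would replace an enol ether. From that it inferred a transition state that should look like the reactant, an early one.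

Now the calculation. The reacting atoms form a ring of six atoms at the saddle point, in a chair, and the optimised structure has a single imaginary frequency of 359i cm-1. The breaking bond starts with O2-C1 at 1.43 Å at the reactant end of the path. At the top of the path the structure has O2-C1 at 2.01 Å at the transition state. On this distance, the forecast of 1.95 Å for O2-C1 is 0.06 Å shorter than the calculated value and counts as a hit. The other contact appears with C9-C6 at 2.47 Å, and it ends as C9-C6 at 1.56 Å at the product end of the path. The blind forecast of 2.25 Å for C9-C6 at the transition state is 0.22 Å shorter than the calculated value.

The energies need a convention: barriers are counted from the reactant at its lowest located minimum; unless something else is named they are given in enthalpy, in the gas phase, at ωB97M-V/def2-TZVP//B3LYP-D3(BJ)/def2-SVP. The functionals can be set side by side on one set of geometries: on the geometries optimised at B3LYP-D3(BJ)/def2-SVP, the saddle point's and those of the minima on both sides, the barrier in enthalpy above the reactant at its lowest located minimum in the gas phase comes to 23.8 kcal/mol at B3LYP-D3(BJ)/def2-SVP, 27.5 kcal/mol at B3LYP/6-31G(d), 29.8 kcal/mol at M06-2X/6-311+G(d,p), 30.9 kcal/mol at ωB97X-D/def2-SVP and 29.8 kcal/mol at ωB97M-V/def2-TZVP. As to the height, the blind forecast of 27.5 kcal/mol for the barrier in enthalpy above the reactant at its lowest located minimum at ωB97M-V/def2-TZVP//B3LYP-D3(BJ)/def2-SVP in the gas phase lies 2.3 kcal/mol under the calculated value. The step as a whole has a reaction energy in enthalpy between the separate, relaxed molecules of the two sides at ωB97M-V/def2-TZVP//B3LYP-D3(BJ)/def2-SVP in the gas phase that comes to -14.7 kcal/mol. A continuum of acetonitrile was tried as well: going from the gas phase to the SMD (solvation model based on density) continuum model of acetonitrile at B3LYP-D3(BJ)/def2-SVP, in electronic energy, moves the barrier, counted from the reactant at its lowest located minimum, by 0.2 kcal/mol, which counts as about the same.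

What remains is the place of the saddle point on the path, and that is read from bond orders; by bond order is meant the Wiberg bond order in the IAO basis, by charge the IAO charge, at B3LYP-D3(BJ)/def2-SVP. For the bond to oxygen, O2-C1 has covered 61% of the way to its product bond order at the transition state. For the carbon-carbon contact, C9-C6 has covered 26% of the way to its product bond order. Over both, the two forming and breaking bonds have made 43% of their change in bond order on average. Regarding the position, the blind forecast that the transition state would be early does not hold: the transition state is central.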